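`N#CC[N:4]=[N+:1]=[N-:5].COC(OC)[CH:9]=[CH2:3]`

Two bonds have to be made: N4-C3 forms and N5-C9 forms. No bond is broken outright in the drawn structures. The azide is `N#CC[N:4]=[N+:1]=[N-:5]`, the alkene is `COC(OC)[CH:9]=[CH2:3]`, and the product is `COC(OC)[C@@H:9]1[N:5]=[N:1][N:4](CC#N)[CH2:3]1`.

What can be read from the drawings alone? In the azide, N4 carries the cyanomethyl group, N1 is the central nitrogen with the positive formal charge, and N5 is the terminal nitrogen with the negative one. In the alkene, C3 is the methylene end and C9 bears the carbon with the two methoxy groups. N4 goes to C3 and N5 goes to C9, so a ring closes; in the product it holds five atoms, namely N4, N1, N5, C9 and C3. C3-C9 drops to a single bond, and so does N4-N1. The formal charges of the azide are gone in the product.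

The drawings leave several things open. How long are the two new bonds at the start of the stretch in which the bonds change, and what does the energy amount to there? Where on that stretch does the transition state lie? How high is it? At which point has each of the two new bonds come halfway? And where do the atoms and the energy stand at the product end?

A sceptic first wants the conventions fixed. On the energies: energies are given in electronic energy at B3LYP-D3(BJ)/def2-SVP in the gas phase, unless something else is named, and a barrier is counted from the complex of the two partners. On the bonds: by bond order is meant the Wiberg bond order in the IAO basis.

Now the reactant end, with the eye on the two pairs of atoms that are to be joined. In the calculation, 1% into the stretch of the path in which the bonds change, the electronic energy at B3LYP-D3(BJ)/def2-SVP in the gas phase stands at 7.5 kcal/mol above the complex of the two partners; N4-C3 is 2.56 Å long (bond order 0.06), N5-C9 is 2.62 Å long (0.05).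

The next thing to know is whether the path holds any stop on its way. According to the calculation, the path runs in one stage. Then the place of the saddle point: the transition state comes at 43% of the stretch of the path in which the bonds change. At this saddle point the reacting atoms form a ring of five atoms. As for its character, judged by how far the bond changes have come, the transition state is early.

How high is it? The computed path has a barrier of 15.6 kcal/mol in electronic energy above the complex of the two partners at B3LYP-D3(BJ)/def2-SVP in the gas phase. A second level of theory on the same geometry yields a barrier of 20.3 kcal/mol in electronic energy above the complex of the two partners at ωB97M-V/def2-TZVP//B3LYP-D3(BJ)/def2-SVP in the gas phase.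

What of the progress of each new bond? For one of them, N4-C3 is half changed at 55% of the stretch of the path in which the bonds change. For the other, N5-C9 is half changed at 55% of that stretch.

What remains is the product end, where the same two distances and the energy are to be looked at once again: 98% into the stretch of the path in which the bonds change, the electronic energy at B3LYP-D3(BJ)/def2-SVP in the gas phase stands at 18.2 kcal/mol below the complex of the two partners; N4-C3 is 1.56 Å long (bond order 0.92), N5-C9 is 1.61 Å long (0.91).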